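What sits on the reacting atoms? In `[H]/N=[C:4](/C)[CH:6]=C` the carbon C4 carries an imine nitrogen, a methyl group and the vinyl carbon C6. In `C[OH:8]` the oxygen O8 carries a methyl group and the hydrogen H8.

Which bonds have to change? Set the reactants beside the products `[H]/N=[C:4](/C)[O:8]C` and `C=[CH2:6]`. O8-C4 forms and H8-C6 forms. O8-H8 breaks and C4-C6 breaks. At the transition state the reacting atoms O8, H8, C6 and C4 make a ring of four atoms.

What would one expect from the structures alone? The forecaster reasoned that the imine nitrogen makes C4 electrophilic, so that the oxygen could begin to bond there. It reasoned that the vinyl carbon is a poor leaving group and could do nothing to stabilise negative charge. The forecaster thought that cutting a carbon-carbon single bond with a neutral alcohol in so small a ring should be costly. It expected unfavourable partial charges on hydrogen and carbon to add to that cost. The forecaster pictured the hydrogen as small and mobile, and it expected H8-C6 to be further along than C4-C6 at the saddle point. It argued that the vinyl carbon would resist leaving until the hydrogen arrives.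

The energies are electronic energies at B3LYP-D3/TZVP in the gas phase, each side as the set optimised it, each molecule on its own: the energies and the saddle point come from the RGD1 data set, which assigned the saddle point to this reaction with a trained classifier and reports no path followed from it at a DFT level. Ours are the bond orders (Wiberg, IAO basis) and the IAO charges, at B3LYP-D3(BJ)/def2-SVP on the set's geometries.

How long are the four bonds at the saddle point? The optimised structure has H8-C6 at 1.30 Å and O8-C4 at 1.96 Å and O8-H8 at 1.31 Å and C4-C6 at 2.02 Å at the transition state. For the new bond to hydrogen, the forecast of 1.35 Å for H8-C6 came out 0.05 Å too long, which counts as a hit. The forecast of 2.10 Å for C4-C6 came out 0.08 Å too long, which counts as a hit.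

How far has each bond come? On the two breaking bonds: O8-H8 stands at 62% of its change in bond order, and C4-C6 stands at 64% of its change in bond order. For the forming pair, H8-C6 stands at 50% of its change in bond order, and O8-C4 stands at 36% of its change in bond order. Around the oxygen, O8-H8 is further along than O8-C4 at the transition state. Between hydrogen transfer and carbon-carbon cleavage, the blind forecast that H8-C6 would be further along than C4-C6 at the transition state has the numbers leaning against it: they put C4-C6 ahead, though not by enough on every measure for a firm call.

Which side does the saddle point look like? In the calculation on average the four forming and breaking bonds stand at 53% of their change in bond order at the transition state, and this is a central transition state.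

How high is the barrier? The calculation finds a barrier of 73.4 kcal/mol above the separate reactants. As to its height, the blind forecast of 58.0 kcal/mol for the barrier came out 15.4 kcal/mol too low.

How do the two sides compare? The exchange comes with a -2.4 kcal/mol reaction energy. The way back has a reverse barrier above the separate products that comes to 75.8 kcal/mol.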